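Note to self, the step as drawn: `C/[CH:7]=[CH:2]/[CH2:1][O:8][C:6]#[N:9]>>C[C@@H:7]([CH:2]=[CH2:1])[N:9]=[C:6]=[O:8]`. Groups come up for reading off. C7 carries the methyl group and one hydrogen, and it is double-bonded to C2. C2 carries one hydrogen and is joined to C1, a methylene carbon. C1 holds O8, and O8 links the chain to the cyano group: C6 is bound to O8 and triple-bonded to the terminal N9. The methyl group and C1 stand trans across the double bond as drawn. Reading along the chain gives a stretch of six atoms: C7, C2, C1, O8, C6, N9. C7 and N9 are its two ends.

Now the right-hand side. N9 is bound to C7, and O8 has lost its link to C1. So N9-C7 forms as a new bond and O8-C1 breaks. The rest is bookkeeping of bond orders across the same atoms: C6-O8 rises to a double bond, N9-C6 drops to a double bond, C1-C2 rises to a double bond, and C2-C7 drops to a single bond. C6 stays bound to both O8 and N9, and the cyano group has become an isocyanate group attached through nitrogen. C1 ends as the methylene end of a vinyl group. C7 now bears four different groups: hydrogen, the methyl group, the vinyl group and the isocyanate nitrogen. Reactant and product are isomers, since nothing enters and nothing leaves. At the saddle point the reacting atoms form a ring of six atoms: C1, C2, C7, N9, C6 and O8.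

How high is the barrier of this step? No structure was relaxed in a solvent: each number there rests on single points at the gas-phase geometries and is set against the gas phase; energies are electronic, at B3LYP-D3(BJ)/def2-SVP, the barrier counted from the minimum at the reactant end of the path; 0.5 kcal/mol or less counts as about the same. The calculation gives this step a barrier of 13.3 kcal/mol in the gas phase. In the conductor-like model acetonitrile lowers the barrier by 1.3 kcal/mol and toluene lowers it by 0.6 kcal/mol. In SMD acetonitrile lowers the barrier by 1.7 kcal/mol and toluene lowers it by 0.8 kcal/mol. For each solvent the two continuum models, the conductor-like one and SMD, give barriers within 0.5 kcal/mol of each other. By charge is meant the IAO charge. The labelled atoms are the three chain carbons C1, C2 and C7 plus O8, C6 and N9 as drawn, and at them N9-C7 forms, O8-C1 breaks, C6-O8 and C1-C2 rise to double bonds, N9-C6 drops to a double bond and C2-C7 drops to a single bond. The labelled atoms bear 0.27 e more charge, whatever its sign, at the transition state than at the reactant end of the path. In every 100 steps computed alike whose labelled atoms bear over 0.10 e more charge, signs aside, at the transition state, acetonitrile in the conductor-like model lowers the barrier in 64, raises it in 15 and leaves it about the same in 21: this step belongs to the 64 with the lower barrier; in SMD acetonitrile lowers this step's barrier.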